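The groups on the reacting atoms can be read from the labelled reaction `CCC(=O)c1ccc(-[c:8]2[n:9][s:5][c:6](=O)[o:3]2)cc1>>CCC(=O)c1ccc([C:8]#[N+:9][S-:5])cc1.O=[C:6]=[O:3]`. As drawn, from left to right, this step is a loss of carbon dioxide from a 1,3,4-oxathiazol-2-one to a nitrile sulfide. The heterocycle of the reactant is a five-membered ring. Its carbon C8 has three neighbours: N9 and O3 in the ring, and a carbon of the benzene ring outside it. That benzene ring is the one substituent on the heterocycle that carries further carbon atoms. At the ring position para to C8 it bears a propanoyl group, a ketone carbonyl with an ethyl group on it. The carbonyl of that group stands on the benzene ring and is separated from C8 by the ring. The other ring carbon, C6, also has three neighbours: S5 and O3 in the ring, and an exocyclic oxygen, which makes C6 a carbonyl carbon. Its only substituent outside the ring is this oxygen. O3 is bonded to the two ring carbons, C8 and C6. S5 is bonded to C6 and to N9, and N9 is bonded to C8.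

Two bonds break as drawn: C8-O3 and S5-C6. These two cuts divide the ring into two molecules. One piece contains C6, O3 and the exocyclic oxygen, and these three atoms make up carbon dioxide, in which C6-O3 is drawn as a double bond. The other piece contains C8, N9 and S5, still attached to the benzene ring. In this nitrile sulfide, C8-N9 is drawn as a triple bond, N9 carries a formal positive charge and S5 a formal negative charge. The reactant as drawn carries no formal charges. The list of changes contains no bond that forms between atoms unconnected in the reactant: every atom in the products keeps a neighbour it already had. The benzene ring, the propanoyl group and the link between C8 and the benzene ring are drawn the same on both sides of the reaction.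

A bond's progress is the share made of its change in Wiberg bond order from end to end of the path; the energies, electronic, in the gas phase, at B3LYP-D3(BJ)/def2-SVP, count from the minimum at the reactant end of the path. 34.3 kcal/mol up to the saddle point, +8.4 kcal/mol from end to end of the path. At the saddle point C8-O3 measures 2.03 Å (bond order 0.28) and S5-C6 measures 2.22 Å (bond order 0.50). On the mean the two breaking bonds have come 62% of their way at the saddle point; the 44 steps of its class computed alike show a median of 62%, eight of ten between 61% and 63%: this step lies at that median. Up to a reaction energy of +8.6 kcal/mol, their median, these steps make up the less uphill half, with saddle points at a median of 62%; the other half at 62%: within a point of each other: in this class the two halves do not part; this step is of the less uphill half. Three classes, computed alike and ordered by their median reaction energies, each with that median and, behind it, the median of how far the bonds have come at its saddle points: a 1,3-dipolar cycloaddition of an azide to an alkyne, 145 steps: -66.6 kcal/mol, 22%; a transfer of two hydrogens from formic acid to a carbonyl group, drawn as one step, 66 steps: -17.7 kcal/mol, 42%; this step's class, 44 steps: +8.6 kcal/mol, 62%. In 100 of every 100 steps of this step's class the bond that stands in C8-O3's place is further along at the saddle point than the one in S5-C6's, in 0 the other way round; in 0 the two are level or no call can be made; in this step C8-O3 is the further along. Eight of ten or more of the steps of this step's class keep within one point of its median; allow for as much on a next step of the class. With the geometries unchanged, a better level, ωB97M-V/def2-TZVP, gives this step a barrier of 42.4 kcal/mol and a reaction energy of +17.7 kcal/mol. At ωB97M-V/def2-TZVP the median reaction energy for this step's class would be about +18 kcal/mol in place of +8.6 kcal/mol.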